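In the step `C[C:7](=O)[C@@:8]1(C)[CH:6]=[CH:4][C:3](c2ccc(C#N)cc2)=[CH:5]1>>C[C:7](=O)[C@H:5]1[C:8](C)=[CH:6][CH:4]=[C:3]1c1ccc(C#N)cc1`, one bond has to be made, C7-C5, and one has to be broken, C7-C8.

The step drawn here, read from left to right, is a [1,5]-sigmatropic shift of an acyl group around a cyclopentadiene ring.

What is the reactant? It is a five-membered carbon ring with two double bonds, C4-C6 and C3-C5. Going round the ring, the atoms run C8, C6, C4, C3, C5 and back to C8. C8 is the one saturated ring atom and a stereocentre as drawn.

What sits at the reacting atoms? C8 carries a methyl group and an acetyl group, and it has no hydrogen. The carbonyl carbon of that acetyl group is C7, which also bears the oxygen and a methyl group of its own. C5 and C6 are the two ring neighbours of C8, and each carries one hydrogen, as does C4. C3 carries a phenyl ring with a cyano group para to the bond that joins it to C3.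

Where does the acetyl group end up? It stands on C5, the ring neighbour of C8 on the side of the aryl-bearing carbon, and C7 keeps its oxygen and its methyl group.

What happens to the ring bonds? C8-C6 rises to a double bond, and C3-C4 rises to a double bond. C5-C3 drops to a single bond, and C4-C6 drops to a single bond.

What is new in the product? C5 is now the saturated ring atom and the stereocentre, bearing its hydrogen and the acetyl group, while C8 bears the methyl group alone.

The geometries come from B3LYP-D3(BJ)/def2-SVP; the barriers, electronic energies in the gas phase, count from the reactant at its lowest located minimum. This step's barrier reads 17.2 kcal/mol at B3LYP/def2-SVP and 17.0 kcal/mol at B3LYP-D3(BJ)/def2-SVP, a move by -0.2 kcal/mol. The class's own record, 60 steps computed alike: a median move of +0.3 kcal/mol, eight of ten from -0.4 kcal/mol to +1.2 kcal/mol: this step lies inside that span. The class's median move, +0.3 kcal/mol, is small: what counts on a next step of this class computed alike is the allowance: the barrier at B3LYP/def2-SVP with the median added came within 0.9 kcal/mol of the barrier at B3LYP-D3(BJ)/def2-SVP in eight of ten or more of these steps. Tried on this step: 17.5 kcal/mol expected, 17.0 kcal/mol found at B3LYP-D3(BJ)/def2-SVP: off by 0.5 kcal/mol, inside the allowance.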